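`[CH3:9][OH:8].C1CC1[N:1]=[CH2:7]>>[CH2:9]=[O:8].C1CC1[NH:1][CH3:7]`

`[CH3:9][OH:8].Fc1ccccc1[N:1]=[CH2:7]>>[CH2:9]=[O:8].Fc1ccccc1[NH:1][CH3:7]`

Taken from left to right as drawn, the one reaction is an uncatalysed transfer of two hydrogens from an alcohol to an imine and so is the other.

One group on N1 is swapped: the cyclopropyl member carries a cyclopropyl group there, the 2-fluorophenyl member a 2-fluorophenyl group. On the left-hand side of each reaction stand methanol and an imine, with N1 double-bonded to the methylene carbon C7. On the right-hand side of each stand formaldehyde and a secondary amine, in which N1 carries the former H8, its group and a methyl carbon, C7.

The bond changes are the same for both members. The right-hand side has H9-C7 and H8-N1, which the left-hand side lacks. H9-C9 and O8-H8 are gone. C7-N1 drops to a single bond, and C9-O8 rises to a double bond.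

On both sides of each reaction the changed group sits directly on N1, one of the atoms whose bonds change. The cyclopropyl group is a three-membered ring, and the 2-fluorophenyl group is a six-membered one. In each, a ring carbon is bonded to N1. In the 2-fluorophenyl member the fluorine stands further off, on the ring carbon next to that one.

Right-hand side less left-hand side, taken between the separate, relaxed molecules of the two sides: that is either member's reaction energy; lower means more negative or less positive, and a lower member is named only where the two differ by more than 1.0 kcal/mol; structures are not part of the comparison: reactants and products are those of B3LYP-D3(BJ)/def2-SVP, and so are the harmonic frequencies; neither the level nor the medium changes: each number is a reaction energy at B3LYP-D3(BJ)/def2-SVP in the gas phase; in the free energies the temperature is 298.15 K and each molecule is an ideal gas at 1 atm. The cyclopropyl member's reaction energy in electronic energy amounts to -3.4 kcal/mol, the 2-fluorophenyl member's to -10.9 kcal/mol: a difference of 7.5 kcal/mol, and the 2-fluorophenyl member lies lower. In free energy the cyclopropyl member shows a reaction energy of -3.1 kcal/mol, the 2-fluorophenyl member one of -10.8 kcal/mol; the two differ by 7.7 kcal/mol, with the 2-fluorophenyl member the lower. On paper, the 2-fluorophenyl member's reaction forwards and the cyclopropyl member's backwards add up to an exchange, whose energy is the 2-fluorophenyl member's reaction energy less the cyclopropyl member's. From electronic energy to free energy, +0.3 kcal/mol is the shift of the cyclopropyl member's reaction energy and +0.1 kcal/mol that of the 2-fluorophenyl member's; that takes the difference from -7.5 kcal/mol to -7.7 kcal/mol: a change of 0.2 kcal/mol. Within the class (133 counted pairs from 123 reactions), the median sizes are 0.5 kcal/mol for the shift of a reaction energy and 0.3 kcal/mol for the change of a difference; in eight pairs out of ten the change stays at 0.8 kcal/mol or less; of 91 pairs with a lower member in electronic energy, that member is still the lower in free energy in 87, the other one in none, and the call is too close in 4; that count includes this pair. For a pair of the class that was not counted, no correction is applied: the difference in electronic energy is taken over in free energy, and eight times out of ten that misses by 0.8 kcal/mol or less; the ranking is kept in 87 of 91 ranked pairs; the 0.3 kcal/mol of a difference compares with 0.5 kcal/mol for a reaction energy on its own: larger, though not double; the accuracy of the harmonic treatment is not what these counts test. This pair: a change of 0.2 kcal/mol in the difference, within the 0.8 kcal/mol that covers eight pairs in ten; the ranking is the same both times: the 2-fluorophenyl member lies lower in electronic energy and in free energy.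

How often such an estimate holds was counted on some computed cases of the class; for further cases it may hold less often.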